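Bonds to track, by their labels, in `O=C1NC[CH2:4][O:2]1>>[H][H].O=C1NC[C-:4]=[O+:2]1`. H4a-H4b forms. C4-H4a breaks. C4-H4b breaks. By its class are meant the steps of two public data sets, computed anew, that share its pattern of bonds formed, broken and changed in order between the same elements. Now the reactant, atom by atom. It is a five-membered ring, a cyclic carbamate: a carbonyl carbon with its oxygen outside the ring, then a nitrogen carrying one hydrogen, then a methylene carbon, then C4, then O2, which is bonded back to the carbonyl carbon. C4 is the ring's second methylene carbon. It carries H4b and H4a, and its two ring neighbours are the other methylene carbon and O2. O2 is the ring oxygen: bonded to C4 and to the carbonyl carbon, no hydrogen on it, no formal charge. Note that both departing hydrogens sit on one carbon, so H4a and H4b start out attached to the same atom, C4. The carbonyl group, the nitrogen and the other methylene carbon are drawn the same on both sides of the arrow, and none of their bonds is on the list of changes. One reactant gives two products. One is dihydrogen, H4a bound to H4b. In the other, the five-membered ring is still there, C4 bears no hydrogen and a formal negative charge, C4-O2 rises to a double bond, and O2 bears a formal positive charge. The two formal charges cancel, so this product is neutral overall as drawn, like the reactant. At the saddle point, three of the four named atoms, C4, H4b and H4a, form a ring, and C4-O2 lies outside that ring. Geometries from B3LYP-D3(BJ)/def2-SVP; on them electronic energies in the gas phase, barriers from the minimum at the reactant end of the path. This step's barrier reads 96.0 kcal/mol at M06-2X/def2-TZVP and 93.4 kcal/mol at ωB97M-V/def2-TZVP, a move by -2.6 kcal/mol. That move has a median of -2.8 kcal/mol in its class (75 steps computed alike) and runs from -3.0 kcal/mol to -2.5 kcal/mol in eight of ten: this step lies inside that span. The barrier at M06-2X/def2-TZVP with the class's median added came within 0.3 kcal/mol of the barrier at ωB97M-V/def2-TZVP in eight of ten or more of these steps: allow for as much on a next step of the class. This step's own sum, 93.2 kcal/mol, misses its barrier at ωB97M-V/def2-TZVP by 0.2 kcal/mol: within the allowance; taken as it is, the barrier at M06-2X/def2-TZVP misses that at ωB97M-V/def2-TZVP by 2.6 kcal/mol; this step is one of the 75 steps counted.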